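Bonds to make and break in `CC(=O)OC[CH:1](COC(C)=O)[S:5][S@@:9](C)=[O:3]>>CC(=O)OC[C:1](COC(C)=O)=[S:5].C[S:9][OH:3]`, by label: H1-O3 forms, H1-C1 breaks, S5-S9 breaks. The step drawn here, read from left to right, is a syn elimination of a thiosulfinate over five centres, giving a thiocarbonyl compound and a sulfenic acid.

Notes on the left side: one molecule, the thiosulfinate. C1 has four partners: H1, S5 and two identical arms, each arm a methylene carbon that carries an acetate ester through its oxygen. S5 is a link with two partners, C1 and S9. S9 carries S5, a methyl group and O3, and it is the stereocentre of the drawing, with its configuration marked. O3 is drawn doubly bonded to S9, has no other partner and has no hydrogen on it yet.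

Right side: two molecules. One is the thiocarbonyl compound. In it C1-S5 rises to a double bond, S5 is a terminal atom with C1 as its one partner, and C1 has three partners, S5 and the two arms. The other is the sulfenic acid, a small molecule built from the methyl group, S9, O3 and H1. Its chain runs from the methyl carbon through S9 to O3, and S9-O3 drops to a single bond. H1 passes from C1 to O3, which makes O3 the hydroxyl oxygen of the acid. S9 has two partners there and carries no configuration mark. The reacting atoms form a ring of five atoms: C1, S5, S9, O3 and H1.

Both levels are run on one set of geometries, from B3LYP-D3(BJ)/def2-SVP; the comparison is of electronic energies in the gas phase; each reaction energy is taken between the separate, relaxed molecules of the two sides. The reaction energy of this step is 18.0 kcal/mol at M06-2X/def2-TZVP, 19.6 kcal/mol at ωB97M-V/def2-TZVP; the shift is +1.6 kcal/mol. Within the class, over 83 counted steps, the shift has its median at +1.5 kcal/mol; +0.9 kcal/mol to +2.0 kcal/mol holds eight of ten; this step is among those counted and lies inside that span. Given a further step of the class, the reaction energy at ωB97M-V/def2-TZVP is estimated as the one at M06-2X/def2-TZVP plus 1.5 kcal/mol, allowing 0.6 kcal/mol, as far as that span reaches from the median; what the margin covers is the shift's spread among the counted steps, not the error of either level. For this step the rule yields 18.0 kcal/mol plus 1.5 kcal/mol, that is 19.5 kcal/mol; the value computed at ωB97M-V/def2-TZVP is 19.6 kcal/mol; 0.1 kcal/mol apart, inside the margin.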